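In `Cc1ccc([S@H+:2][SiH2-:7])cc1>>Cc1ccc([S:2][SiH3:7])cc1`, Si7-H2 has to be made and S2-H2 has to be broken. The step drawn here, read from left to right, is a shift of a hydrogen from sulfur to silicon in the Lewis adduct of a silylene with a single thiol molecule, the second half of the insertion into the S-H bond, computed in the gas phase.

What is the molecule on the left? It is a benzene ring with a methyl group on one carbon and S2 on the carbon para to it. S2 has three partners as drawn, namely that ring carbon, H2 and Si7, and it bears a formal positive charge. Si7 bears a formal negative charge and carries two hydrogens besides its link to S2. The two formal charges cancel, and the molecule is neutral overall.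

What is the molecule on the right? It is a sulfide in which S2 has two partners, the ring carbon and Si7, and bears no formal charge. Si7 now carries three hydrogens, the former H2 among them, and bears no formal charge either.

Both levels are run on one set of geometries, from B3LYP-D3(BJ)/def2-SVP; by reaction energy is meant the difference between the reactant and the product, each at its lowest located minimum; all energies are electronic energies in the gas phase. This step's reaction energy reads -45.6 kcal/mol at B3LYP-D3(BJ)/def2-SVP and -46.9 kcal/mol at ωB97M-V/def2-TZVP; that is a shift of -1.3 kcal/mol. Within the class, over 141 counted steps, shifts run from -2.5 kcal/mol to -0.9 kcal/mol in eight cases of ten, with a median of -1.7 kcal/mol; among those counted, this step lies inside that span. As to a further step of the class, take 1.7 kcal/mol off its reaction energy at B3LYP-D3(BJ)/def2-SVP to estimate the one at ωB97M-V/def2-TZVP, give or take 0.8 kcal/mol, that span's farthest reach from its median; the margin is on the shift between the two levels alone, not on how accurate either level is. This step by the rule: -45.6 kcal/mol less 1.7 kcal/mol comes to -47.3 kcal/mol, against -46.9 kcal/mol at ωB97M-V/def2-TZVP; the difference, 0.4 kcal/mol, is inside the margin; if the 1.7 kcal/mol is left out, the gap comes to 1.3 kcal/mol.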